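Question: how high is the barrier of the step `Br[C:11](/[CH:4]=[CH:6]\[CH:9]=[CH:5]/[CH:3]=[CH2:7])=[CH2:1]>>Br/[C:11]1=[CH:4]/[CH:6]=[CH:9]\[CH:5]=[CH:3]/[CH2:7][CH2:1]1`, and which choices go into the number quoted for it?

C7-C1 has to be made, between the two methylene ends of the chain, and no bond is broken. Along the chain the double bonds shift: C4-C11, C9-C6 and C3-C5 each rise to a double bond, and C11-C1, C6-C4, C5-C9 and C7-C3 each drop to a single bond. The product is an eight-membered ring with three double bonds and bromine on one of its carbons.

Three things are open. How high does the saddle point of this closure lie? From which structure of the reactant is that height counted? And how far does the number move when the same geometries are taken to other levels?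

The step drawn here, read from left to right, is an 8 pi electrocyclic ring closure of an octatetraene. The barrier is counted from the lowest conformer of the tetraene; the reactant end of the computed path is a coiled form of the chain that lies above that conformer, so a height counted from that end is smaller and is not the barrier of the reaction.

Every height needs a convention, and here unless something else is named, an energy here is an electronic energy at ωB97M-V/def2-TZVP on geometries from B3LYP-D3(BJ)/def2-SVP in the gas phase and a barrier is counted from the reactant at its lowest located minimum. On that count, the tetraene faces a barrier of 13.5 kcal/mol above the reactant at its lowest located minimum, in electronic energy at ωB97M-V/def2-TZVP//B3LYP-D3(BJ)/def2-SVP in the gas phase.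

The second starting point is the minimum at the reactant end of the path, the coiled form of the chain. From that structure the same saddle point has a barrier of 4.5 kcal/mol above the minimum at the reactant end of the path, in electronic energy at ωB97M-V/def2-TZVP//B3LYP-D3(BJ)/def2-SVP in the gas phase.

Now the level, with the structures held fixed. One set of structures, the saddle point and the minima on both sides as optimised at B3LYP-D3(BJ)/def2-SVP, gives a barrier in electronic energy above the reactant at its lowest located minimum in the gas phase of 8.8 kcal/mol at B3LYP-D3(BJ)/def2-SVP, 12.5 kcal/mol at B3LYP/6-31G(d), 8.8 kcal/mol at B3LYP-D3(BJ)/6-31G(d), 12.8 kcal/mol at ωB97X-D/def2-TZVP and 13.5 kcal/mol at ωB97M-V/def2-TZVP.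

Three of these levels can be paired with the one that produced the geometries. The first pairing keeps the functional and changes the basis set. Set against B3LYP-D3(BJ)/def2-SVP, B3LYP-D3(BJ)/6-31G(d)//B3LYP-D3(BJ)/def2-SVP moves the barrier, counted from the reactant at its lowest located minimum, by 0.0 kcal/mol: the two values count as about the same; both barriers are in electronic energy in the gas phase. The second takes that same basis set and removes the correction term from the functional. Set against B3LYP-D3(BJ)/def2-SVP, B3LYP/6-31G(d)//B3LYP-D3(BJ)/def2-SVP raises the barrier, counted from the reactant at its lowest located minimum, by 3.7 kcal/mol; both barriers are in electronic energy in the gas phase. The third changes both functional and basis set. Set against B3LYP-D3(BJ)/def2-SVP, ωB97X-D/def2-TZVP//B3LYP-D3(BJ)/def2-SVP raises the barrier, counted from the reactant at its lowest located minimum, by 4.0 kcal/mol; both barriers are in electronic energy in the gas phase.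

Where does the step lead? The closure has a -24.3 kcal/mol reaction energy between the minima at the two ends of the path, in electronic energy at B3LYP-D3(BJ)/def2-SVP in the gas phase. The closure also has a -27.1 kcal/mol reaction energy between the minima at the two ends of the path, in electronic energy at ωB97M-V/def2-TZVP//B3LYP-D3(BJ)/def2-SVP in the gas phase.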